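What the forecaster saw was the drawn reaction, with its level and medium named: `C[C:3]1(C)[N:5]=[N:9][C:7]2(CCCCC2)[S:4]1>>C[C:3](C)=[S+:4][C-:7]1CCCCC1.[N:5]#[N:9]`. It also saw which bonds change. It saw no energy, no length and no bond order.

As drawn, from left to right, this step is a loss of dinitrogen from a 2,5-dihydro-1,3,4-thiadiazole to a reactive thiocarbonyl ylide, which goes on to a thiirane in the Barton-Kellogg olefination.

What do the structures show? The reactant is a five-membered ring of one sulfur, two nitrogens and two carbons. A cyclohexane ring shares one carbon with it. Going round the five-membered ring, the atoms are C3, N5, N9, C7 and S4. C3 carries two methyl groups, and C7 is the carbon shared with the cyclohexane ring. Two bonds break, C3-N5 and N9-C7. On the right of the arrow, C3-S4 rises to a double bond, S4 bears a positive charge and C7 a negative one. N5 and N9 leave as dinitrogen, with the double bond of the ring now drawn triple.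

What was the barrier thought to depend on? The forecaster reasoned that stretching the two carbon-nitrogen bonds would pay for most of it, with no new sigma bond forming. It assumed that the delocalised pi system of the ylide and the nitrogen triple bond would take over once the stretching had gone far enough. The forecaster thought that the four alkyl groups would push the reactant uphill and bring the barrier down.

What lengths were to be looked for? The forecaster reasoned that C3 and C7 should stabilise developing charge about equally, both being fully substituted. It concluded that the two bonds should break in a fairly synchronous way. The forecaster thought that C7 would hold its bond a little more tightly, and that N9-C7 would be the shorter of the two. The forecaster pictured both bonds stretched well beyond a normal single bond and still far from broken.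

Where on the path should the transition state lie? The forecaster argued that the very stable dinitrogen would pull it toward the reactant side. It reasoned that the energy-rich ylide would keep that pull moderate. The forecaster concluded that the transition state would be central, neither clearly early nor late.

Now the calculation, and the height of the climb. The level is ωB97M-V/def2-TZVP//B3LYP-D3(BJ)/def2-SVP in the gas phase and the energies are given in electronic energy with zero-point energy, unless something else is named; a barrier is counted from the minimum at the reactant end of the path. The climb comes out as a barrier in electronic energy with zero-point energy above the minimum at the reactant end of the path at ωB97M-V/def2-TZVP//B3LYP-D3(BJ)/def2-SVP in the gas phase that comes to 32.3 kcal/mol. The blind forecast of 27.0 kcal/mol for the barrier in electronic energy with zero-point energy above the minimum at the reactant end of the path at ωB97M-V/def2-TZVP//B3LYP-D3(BJ)/def2-SVP in the gas phase lies 5.3 kcal/mol under the calculated value. For the whole step, the calculation has a 9.6 kcal/mol reaction energy in electronic energy with zero-point energy between the minima at the two ends of the path at ωB97M-V/def2-TZVP//B3LYP-D3(BJ)/def2-SVP in the gas phase.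

How do the two breaking bonds look at the saddle point? The optimised ring has a C3-N5 distance of 1.48 Å at the reactant end of the path, and the transition state has a C3-N5 distance of 2.07 Å at the transition state. The forecast of 2.10 Å for C3-N5 is 0.03 Å longer than the calculated value and counts as a hit.

The other bond comes next. The ring shows an N9-C7 distance of 1.48 Å at the reactant end of the path, and the saddle point shows an N9-C7 distance of 2.07 Å at the transition state. The forecast of 2.02 Å for N9-C7 is 0.05 Å shorter than the calculated value and counts as a hit.

How far has each bond come at that point? Bond orders are Wiberg bond orders in the IAO basis and charges are IAO charges, at B3LYP-D3(BJ)/def2-SVP. The calculation assigns a bond order of 0.41 for C3-N5 at the transition state and a bond order of 0.41 for N9-C7. The two bonds to sulfur show a bond order of 1.16 for C3-S4 and a bond order of 1.16 for C7-S4. Between the nitrogens stands a bond order of 2.49 for N5-N9. Along the path N9-C7 and C3-N5 change together, and the same structure has a synchronicity of 1.00 at the transition state. The two breaking bonds have made 59% of their change in bond order on average at the transition state. The blind forecast that the transition state would be central holds: this is a central transition state.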